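The diene `[CH2:1]=[CH:9]/[CH:2]=[CH:3]/Cl` carries a chlorine on C3, one end of its four-carbon chain, while the other end, C1, is a plain methylene. The alkene partner `[CH2:7]=[CH:8]C(=O)OCC#N` has an ester group on C8, with a cyanomethyl group on the ester oxygen, and C7 is an unsubstituted methylene end. Written with labels, the step is `Cl/[CH:3]=[CH:2]/[CH:9]=[CH2:1].N#CCOC(=O)[CH:8]=[CH2:7]>>N#CCOC(=O)[C@H:8]1[C@H:3](Cl)[CH:2]=[CH:9][CH2:1][CH2:7]1`.

Two bonds form: C1-C7 is a new bond between the two methylene ends, and C3-C8 is a new bond between the chlorine-bearing carbon and the ester-bearing carbon. C1-C9, C2-C3 and C7-C8 each drop to a single bond, and C9-C2 rises to a double bond. The product `N#CCOC(=O)[C@@H]1CCC=C[C@H]1Cl` is a cyclohexene with chlorine and ester on neighbouring ring carbons. At the saddle point the reacting atoms form a ring of six atoms, the diene is s-cis and the approach is exo. The saddle point and the minima on both sides were optimised at B3LYP-D3(BJ)/def2-SVP, and every other level is a single point on those structures.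

How high is the barrier, and by how much does the number differ when the level is changed? A word on conventions comes before any energy: unless something else is named, an energy here is an electronic energy at B3LYP-D3(BJ)/def2-SVP in the gas phase, and a barrier is counted from the separated molecules.

At the geometry's own level the calculation gives a 7.5 kcal/mol barrier in electronic energy above the separated molecules at B3LYP-D3(BJ)/def2-SVP in the gas phase. For the same approach of the two molecules there is also an 18.7 kcal/mol barrier in electronic energy above the separated molecules at B3LYP/def2-SVP//B3LYP-D3(BJ)/def2-SVP in the gas phase. The next level taken yields a 10.9 kcal/mol barrier in electronic energy above the separated molecules at M06-2X/6-31G(d)//B3LYP-D3(BJ)/def2-SVP in the gas phase. Then comes a 9.2 kcal/mol barrier in electronic energy above the separated molecules at PBE0-D3(BJ)/def2-TZVP//B3LYP-D3(BJ)/def2-SVP in the gas phase. The final single point returns a 14.8 kcal/mol barrier in electronic energy above the separated molecules at ωB97X-D/6-311+G(d,p)//B3LYP-D3(BJ)/def2-SVP in the gas phase.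

What does ring closure release? The computed answer at the geometry's own level is a -47.5 kcal/mol reaction energy in electronic energy between the separate, relaxed molecules of the two sides at B3LYP-D3(BJ)/def2-SVP in the gas phase. Next to it stands a -37.6 kcal/mol reaction energy in electronic energy between the separate, relaxed molecules of the two sides at B3LYP/def2-SVP//B3LYP-D3(BJ)/def2-SVP in the gas phase. The third value is a -52.5 kcal/mol reaction energy in electronic energy between the separate, relaxed molecules of the two sides at M06-2X/6-31G(d)//B3LYP-D3(BJ)/def2-SVP in the gas phase. After that we have a -50.0 kcal/mol reaction energy in electronic energy between the separate, relaxed molecules of the two sides at PBE0-D3(BJ)/def2-TZVP//B3LYP-D3(BJ)/def2-SVP in the gas phase. The list closes with a -49.2 kcal/mol reaction energy in electronic energy between the separate, relaxed molecules of the two sides at ωB97X-D/6-311+G(d,p)//B3LYP-D3(BJ)/def2-SVP in the gas phase.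

Now the shifts of the barrier against the geometry's own level, in the same order. In electronic energy in the gas phase, the change from B3LYP-D3(BJ)/def2-SVP to B3LYP/def2-SVP//B3LYP-D3(BJ)/def2-SVP raises the barrier, counted from the separated molecules, by 11.2 kcal/mol. In electronic energy in the gas phase, the change from B3LYP-D3(BJ)/def2-SVP to M06-2X/6-31G(d)//B3LYP-D3(BJ)/def2-SVP raises the barrier, counted from the separated molecules, by 3.4 kcal/mol. In electronic energy in the gas phase, the change from B3LYP-D3(BJ)/def2-SVP to PBE0-D3(BJ)/def2-TZVP//B3LYP-D3(BJ)/def2-SVP raises the barrier, counted from the separated molecules, by 1.7 kcal/mol. In electronic energy in the gas phase, the change from B3LYP-D3(BJ)/def2-SVP to ωB97X-D/6-311+G(d,p)//B3LYP-D3(BJ)/def2-SVP raises the barrier, counted from the separated molecules, by 7.3 kcal/mol.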